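Notes to self on this one. Start at the reactant end of the path, where nothing has started to change yet and there are two separate molecules: `Cc1ccc(=O)oc1` and `C#CC(C)(C)C`. Labelled, the whole step is `C[c:5]1[cH:8][cH:6]c(=O)o[cH:3]1.CC(C)(C)[C:1]#[CH:9]>>CC(C)(C)[C:1]1=[CH:9][C@H:3]2OC(=O)[C@@H:6]1[CH:8]=[C:5]2C`. As drawn, from left to right, this step is a Diels-Alder reaction of a 2-pyrone with an alkyne.

Take the pyrone ring atom by atom. It has six members: the ring oxygen, the carbonyl carbon, then C6, C8, C5 and C3 in turn, with C3 closing back onto the oxygen. C6 carries a hydrogen and sits next to the carbonyl carbon. C8 carries a hydrogen. C5 carries the methyl group. C3 carries a hydrogen and sits between the ring oxygen and C5. Written with localised bonds, the ring has double bonds at C6-C8 and C5-C3 and a single bond at C8-C5.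

The alkyne is terminal: C9 carries a hydrogen, and C1 carries the tert-butyl group.

Now the bonds. Two bonds form, C6-C1 and C3-C9. The alkyne carbon with the tert-butyl group ends up on the ring carbon next to the carbonyl carbon, and the alkyne carbon with the hydrogen ends up on the ring carbon next to the ring oxygen. No bond breaks in this step. C6-C8 drops to a single bond, C5-C3 drops to a single bond, and C8-C5 rises to a double bond. C1-C9, a triple bond in the alkyne, is a double bond in the product.

The product is `C[C:5]1=[CH:8][C@H:6]2C(=O)O[C@@H:3]1[CH:9]=[C:1]2C(C)(C)C`, a bicycle with C3 and C6 as its bridgeheads, each with a hydrogen on it. Three two-atom bridges join them: the ring oxygen with the carbonyl carbon, C5 with C8, and C9 with C1. Any two of these bridges, with the bridgeheads, make a six-membered ring. The methyl group is still on C5, which is now a double-bond carbon beside the bridgehead C3. The tert-butyl group is still on C1, a double-bond carbon beside the bridgehead C6. The ester group stays in one piece and becomes one of the bridges.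

Energies are electronic, at B3LYP-D3(BJ)/def2-SVP in the gas phase, counted from the complex of the two partners; how far a bond has come means the share made of its change in Wiberg bond order between the path's two ends. This step's barrier is 26.0 kcal/mol and its reaction energy -31.9 kcal/mol. At the saddle point C6-C1 measures 2.48 Å (bond order 0.24) and C3-C9 measures 2.09 Å (bond order 0.40). At the saddle point the two forming bonds have come 32% of their way on the mean; its class, 157 steps computed alike, has a median of 33%, with eight of ten from 31% to 35%: this step lies at the lower edge of that span, within a point of its end. Cut in two at their median reaction energy, -31.9 kcal/mol, these steps part so: the more downhill half has its saddle points at a median of 32%, the other half at 34%: in this class the bonds have come less far at the saddle points of the more downhill steps; this step is of the more downhill half. Three classes computed alike, in the order of their median reaction energies, each with that median and with the median of how far the bonds have come at its saddle points: 78 steps of the kind a Diels-Alder reaction with an alkyne as the dienophile: -54.9 kcal/mol, 29%; this step's own class, 157 steps: -31.9 kcal/mol, 33%; 59 steps of the kind a retro-Diels-Alder loss of carbon dioxide from the bicyclic adduct of a 2-pyrone and an alkene: -8.5 kcal/mol, 54%. In this step's class the bonds have come within 2 points of the class's median in eight of ten or more of the steps: so much to allow for on a next step of the class; less far the more downhill that next step is.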